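`CC(C)(Br)[C:5]#[CH:9].C[BH:3]C>>CC(C)(Br)/[CH:5]=[CH:9]/[B:3](C)C`

`CC(C)(C(F)(F)F)[C:5]#[CH:9].C[BH:3]C>>CC(C)(C(F)(F)F)/[CH:5]=[CH:9]/[B:3](C)C`

The pair shown is made of two reactions of a single class: from left to right as drawn, a hydroboration of an alkyne by a free monomeric borane, boron and hydrogen adding to one side over four centres each time.

The same borane stands on the left-hand side of both reactions, `C[BH:3]C`: a boron, B3, with two methyl groups and the hydrogen H3. Both reactions also make and break the same bonds. Beside the borane, the bromo member has `[CH:9]#[C:5]C(C)(C)Br` and the trifluoromethyl member has `[CH:9]#[C:5]C(C)(C)C(F)(F)F`, each an alkyne with its triple bond between the end carbon C9, which carries a hydrogen, and the inner carbon C5. The right-hand side of each reaction holds one molecule, `C[B:3](C)/[CH:9]=[CH:5]/C(C)(C)Br` for the bromo member and `C[B:3](C)/[CH:9]=[CH:5]/C(C)(C)C(F)(F)F` for the trifluoromethyl member. In that molecule C9-B3 is a new bond, C5-H3 is a new bond and B3-H3 is gone, while C9-C5 is a double bond where the left-hand side has a triple bond. The one group that changes is a bromine atom in the bromo member and a trifluoromethyl group in the trifluoromethyl member. On both sides of each reaction it stands on the carbon next to C5, one carbon away from C5 and two carbons away from C9.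

Structures are not part of the comparison: reactants and products are those of B3LYP-D3(BJ)/def2-SVP, and so are the harmonic frequencies; which member has the lower, that is the more negative, reaction energy is said only for differences above 1.0 kcal/mol; a reaction energy is, for both members, the difference between the separate, relaxed molecules of the two sides, left-hand side subtracted from right-hand side; the reaction energies compared come from the single level B3LYP-D3(BJ)/def2-SVP, for the gas phase; the conditions behind a free energy are an ideal gas at 1 atm for each molecule, and 298.15 K; where two molecules become one, the free motion of two is traded for vibration in one, and the entropy so lost puts the reaction energy in free energy above the electronic one.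

The reaction energies in electronic energy are -56.8 kcal/mol (the bromo member) and -55.7 kcal/mol (the trifluoromethyl member); the difference comes to 1.1 kcal/mol, and the lower value belongs to the bromo member.

In free energy the reaction energy of the bromo member is -40.9 kcal/mol and that of the trifluoromethyl member -40.0 kcal/mol: too close to call, the difference being 0.9 kcal/mol.

The trifluoromethyl member's reaction energy less the bromo member's equals the energy of an exchange on paper, in which the trifluoromethyl member's reaction runs forwards and the bromo member's backwards.

Between electronic energy and free energy the shifts in reaction energy are +15.9 kcal/mol for the bromo member, +15.7 kcal/mol for the trifluoromethyl member; the difference between the two changes by 0.2 kcal/mol, from +1.1 kcal/mol to +0.9 kcal/mol.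

For this class the count runs over 75 pairs, which draw on 50 reactions: a pair's difference changes by a median of 0.5 kcal/mol, against 15.7 kcal/mol for a reaction energy alone, both as sizes; in eight pairs out of ten the change is 0.8 kcal/mol or less; a lower member is named in electronic energy in 50 pairs; in free energy that member stays lower in 47, gives way in none, and the call is too close in 3; this pair was itself counted.

For one more pair from the class, no correction is applied: the difference in electronic energy is taken over in free energy, and eight times out of ten that misses by 0.8 kcal/mol or less; in 47 of the 50 ranked pairs the lower member stays the same; single reaction energies are shifted at least twice as much, 15.7 kcal/mol against 0.5 kcal/mol in the median; agreement between the two settings is counted; the accuracy of the harmonic treatment is a separate matter.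

Held against that rule, this pair's difference changes by 0.2 kcal/mol, within the rule's 0.8 kcal/mol; the ranking that can be given in electronic energy, with the bromo member lower, is too close to call in free energy.

How often such an estimate holds was counted on some computed cases of the class; for further cases it may hold less often.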